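`[CH3:9][OH:1].FC(F)[C:5](C(F)(F)F)=[O:3]>>[CH2:9]=[O:1].FC(F)[C@@H:5](C(F)(F)F)[OH:3]`

`[CH3:9][OH:1].N#Cc1cccc([C:5](C(F)(F)F)=[O:3])c1>>[CH2:9]=[O:1].N#Cc1cccc([C@@H:5](C(F)(F)F)[OH:3])c1`

The pair shown is made of two reactions of a single class: from left to right as drawn, an uncatalysed transfer of two hydrogens from an alcohol to a carbonyl group each time.

The difluoromethyl member and the 3-cyanophenyl member share one partner and one reacting core: methanol stands on each left-hand side next to a trifluoromethyl ketone, whose carbonyl group joins C5 to O3. On each right-hand side stand formaldehyde and a secondary alcohol, with C5 now bearing the former H9 and the hydroxyl group O3-H1. For both reactions the drawing shows one set of changes. The bonds H9-C5 and H1-O3 are new on the right-hand side, and H9-C9 and O1-H1 are gone. C9-O1 rises to a double bond, and C5-O3 drops to a single bond. The one group that differs is the substituent on C5 beside the trifluoromethyl group. In the difluoromethyl member it is a carbon bearing two fluorines and one hydrogen, bonded directly to C5. In the 3-cyanophenyl member it is a benzene ring bonded to C5 through one ring carbon, with the cyano group on the ring two ring bonds from that carbon. On both sides of each reaction the group stands on C5, an atom whose bonds change; the cyano group lies further off, with no atom of its own among those whose bonds change.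

What is compared throughout is the electronic reaction energy at B3LYP-D3(BJ)/def2-SVP; for both members the reaction energy is taken between the separate, relaxed molecules of the two sides, right-hand side less left-hand side; the four numbers rest on the structures optimised in the gas phase; reaction energies are ranked with their signs, the more negative being the lower, and not ranked at 1.0 kcal/mol or less apart. In the gas phase the difluoromethyl member shows a reaction energy of -7.7 kcal/mol, the 3-cyanophenyl member one of 1.3 kcal/mol; the difference comes to 9.0 kcal/mol, and the lower value belongs to the difluoromethyl member. Taken in a conductor-like polarizable continuum model of toluene, the reaction energy is -8.0 kcal/mol in the difluoromethyl member's case and 0.8 kcal/mol in the 3-cyanophenyl member's, so that the difluoromethyl member lies 8.8 kcal/mol lower. On paper, the 3-cyanophenyl member's reaction forwards and the difluoromethyl member's backwards add up to an exchange, whose energy is the 3-cyanophenyl member's reaction energy less the difluoromethyl member's. On going from the gas phase to the conductor-like model of toluene the reaction energy of the difluoromethyl member shifts by -0.3 kcal/mol, the one of the 3-cyanophenyl member by -0.5 kcal/mol: the difference goes from +9.0 kcal/mol to +8.8 kcal/mol, a change of 0.2 kcal/mol. From 215 reactions of this class 242 pairs were formed and counted: 0.3 kcal/mol is the median size of a difference's change, 0.5 kcal/mol that of a reaction energy's shift; in eight pairs out of ten the change is 0.6 kcal/mol or less; a lower member is named in the gas phase in 153 pairs; in the conductor-like model of toluene that member stays lower in 146, gives way in none, and the call is too close in 7; this pair is part of that count. In the case of one more pair from this class, estimate the difference in the conductor-like model of toluene by the one in the gas phase; eight times out of ten the two lie within 0.6 kcal/mol; of the 153 ranked pairs the ranking survives in 146; single reaction energies are shifted more, but less than twice as much: 0.5 kcal/mol against 0.3 kcal/mol in the median; what is measured is the change of medium, not the error of the continuum model. Held against that rule, this pair's difference changes by 0.2 kcal/mol, within the rule's 0.6 kcal/mol; and the difluoromethyl member keeps the lower reaction energy from the gas phase to the conductor-like model of toluene.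

How often such an estimate holds was counted on some computed cases of the class; for further cases it may hold less often.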